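`C[C:4][O:7]C.C[SiH:5](C)C1CC1`

When the group on Si5 changes from 3-pyridyl to cyclopropyl, what happens to the step in which C4 takes up both silicon and hydrogen? Before any number, the structures have to be on the table. The cyclopropyl member is drawn as `C[C:4][O:7]C.C[SiH:5](C)C1CC1>>C[C@H:4]([O:7]C)[Si:5](C)(C)C1CC1`. The partner `C[C:4][O:7]C` carries a methyl group and a methoxy group on C4, and it is the same in both members. The 3-pyridyl member has the silane `C[SiH:5](C)c1cccnc1` in place of `C[SiH:5](C)C1CC1`. Reading the drawing, C4-Si5 forms, C4-H5 forms and Si5-H5 breaks. The varied group stands directly on Si5, an atom that gains one bond and loses another, and the two methyl groups on that atom are common to both members.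

Three things need settling. How high is each barrier, how far has each bond come at each transition state, and where does each step end?

The barrier needs a convention: energies are given in electronic energy at ωB97M-V/def2-TZVP//B3LYP-D3(BJ)/def2-SVP in the gas phase, unless something else is named, and a barrier is counted from the separated molecules. For this pair, going from the 3-pyridyl member to the cyclopropyl member raises the barrier in electronic energy above the separated molecules at ωB97M-V/def2-TZVP//B3LYP-D3(BJ)/def2-SVP in the gas phase by 1.7 kcal/mol, from -2.2 kcal/mol to -0.5 kcal/mol.

To look inside the two transition states, a second convention is needed: charges are IAO charges and bond orders are Wiberg bond orders in the IAO basis, at B3LYP-D3(BJ)/def2-SVP. The group stands on Si5. The bond to ask about next is C4-Si5. How does it compare with the other two bonds in the cyclopropyl member? At the transition state of the cyclopropyl member, C4-Si5 is further along than C4-H5, and at the transition state of the cyclopropyl member, C4-Si5 is further along than Si5-H5. And in the 3-pyridyl member? At the transition state of the 3-pyridyl member, C4-Si5 is further along than C4-H5, and C4-Si5 is further along than Si5-H5 at the transition state of the 3-pyridyl member.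

That leaves H5, which has to pass from Si5 to C4. How do its two bonds compare? At the transition state of the cyclopropyl member, Si5-H5 and C4-H5 are about equally far along, and at the transition state of the 3-pyridyl member, Si5-H5 and C4-H5 are about equally far along.

Does the swap show up in the overall shares of change, or on C4 and H5? The two members are about the same in the mean share of their change in bond order that the three forming and breaking bonds have made, the charge on C4 and the charge on H5, all at the transition state. How evenly do the bonds change? The cyclopropyl member shows a synchronicity of 0.71 at the transition state of the cyclopropyl member, and the 3-pyridyl member shows a synchronicity of 0.66 at the transition state of the 3-pyridyl member. As for the place of the saddle point along the path, the transition state is early in both members.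

What of the atom that carries the changed group? The charge on Si5 at the transition state of the 3-pyridyl member, 0.95 e, is more negative than that at the transition state of the cyclopropyl member, 0.98 e.

The remaining question is where each step ends. The reaction energy in electronic energy between the separate, relaxed molecules of the two sides at ωB97M-V/def2-TZVP//B3LYP-D3(BJ)/def2-SVP in the gas phase for the 3-pyridyl member, -73.5 kcal/mol, and that for the cyclopropyl member, -72.6 kcal/mol, are about the same.

One more check is owed: does the gap between the members hang on the method? The barrier in electronic energy above the separated molecules at B3LYP-D3(BJ)/def2-SVP in the gas phase for the cyclopropyl member, -2.5 kcal/mol, is higher than that for the 3-pyridyl member, -3.9 kcal/mol.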